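`C=[CH:3][CH:1](C)[C:7](C)=[O:8].N[OH:2]`

The ketone carries a methyl group on its carbonyl carbon C7, and the neighbouring carbon C1 bears a hydrogen, a second methyl group and a vinyl group attached through C3; the other molecule is hydroxylamine, whose oxygen O2 holds an amino group and the hydrogen H2: `C=[CH:3][CH:1](C)[C:7](C)=[O:8].N[OH:2]>>C=[CH:3][C:7](C)([OH:8])[CH:1](C)[O:2]N`. A carbon-carbon bond forms, a carbon-oxygen bond forms, a hydrogen-oxygen bond forms, a carbon-carbon bond breaks, a hydrogen-oxygen bond breaks and a carbon-oxygen double bond becomes a single bond: this pattern the step shares with the other members of its class, steps that start from two molecules, all from a public data set, all recomputed at one level. The sorting looks at the changing bonds and at which of them share an atom, at nothing beyond in the molecules; the members hold up to 10 non-hydrogen atoms. The ketone is open-chain as drawn, and O8 is its carbonyl oxygen. C3 is the inner carbon of the vinyl group, bearing one hydrogen. On the ketone side, C1-C3 breaks and C7-C3 forms, a change that gives the vinyl group a new point of attachment within the chain. C7-O8 drops to a single bond. On the hydroxylamine side, H2-O2 breaks and O8-H2 forms, while C1-O2 is the new bond that joins the two molecules into one. At the saddle point the reacting atoms form a ring of six atoms. In the open-chain product, C7 is a tertiary alcohol carbon bearing a hydroxyl group, a methyl group, the vinyl group and C1, and C1 now bears the oxygen of an aminooxy group in place of the vinyl group. In this class two molecules meet at the saddle point; level, geometries and harmonic frequencies: B3LYP-D3(BJ)/def2-SVP; ideal gases, 298.15 K, 1 atm each; barriers count from the separated molecules. A free energy of activation holds more than the electronic barrier: the changes in zero-point energy and thermal enthalpy, and the entropy change times minus the temperature. This step's barrier is 56.6 kcal/mol in electronic energy and 68.0 kcal/mol in free energy: a correction of +11.4 kcal/mol. Taken alone the entropy term amounts to +13.2 kcal/mol; joining two freely moving molecules into one unit at the saddle point trades translation and rotation for vibration. Four in five of 33 counted steps of the class show a correction from +9.7 kcal/mol to +11.7 kcal/mol, median +10.9 kcal/mol; this step's correction lies inside that range. For a further step of the class: its electronic barrier plus 10.9 kcal/mol, margin 1.2 kcal/mol: enough in at least four of five counted steps. Applied here the rule yields 67.5 kcal/mol, the calculation 68.0 kcal/mol; that leaves 0.5 kcal/mol, which is inside the margin.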